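`Br[C:2]#[N+:1][O-:4].C[C:5](C)=[N:8]CC#N`

A ring of five reacting atoms, C2, N1, O4, C5 and N8, stands at the saddle point of `Br[C:2]#[N+:1][O-:4].C[C:5](C)=[N:8]CC#N>>C[C:5]1(C)[O:4][N:1]=[C:2](Br)[N:8]1CC#N`, and each bond that changes in the step lies inside it. The step drawn here, read from left to right, is a 1,3-dipolar cycloaddition of a nitrile oxide to an imine.

The nitrile oxide `[O-:4][N+:1]#[C:2]Br` contributes three of these atoms, in the chain C2, N1, O4. C2 bears the bromine atom and is joined to N1 by a triple bond. N1 carries a formal positive charge. O4, bonded to N1 by a single bond, carries a formal negative charge and has no other neighbour. The two ends of this chain, C2 and O4, are the atoms that take on new partners.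

The imine `C[C:5](C)=[N:8]CC#N` contributes the other two atoms, C5 and N8, joined by a double bond. C5 bears two methyl groups and therefore has no hydrogen atom. N8 bears a cyanomethyl group, in which a methylene carbon links N8 to the cyano group. This molecule is drawn with no formal charges, and its cyano group stands outside the bonds that change.

Two bonds form. C2-N8 joins the carbon end of the nitrile oxide to the imine nitrogen, and O4-C5 joins the oxygen end to the imine carbon. N8-C5 drops to a single bond. C2-N1, drawn as a triple bond in the nitrile oxide, is drawn as a double bond in the product.

The product `C[C:5]1(C)[O:4][N:1]=[C:2](Br)[N:8]1CC#N` holds a new ring that contains both new bonds and carries no formal charges, with the bromine atom on C2, the two methyl groups on C5 and the cyanomethyl group on N8.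

Both barriers count from the separated molecules, at B3LYP-D3(BJ)/def2-SVP in the gas phase, with geometries and harmonic frequencies of that level; in this class two molecules meet at the saddle point. Zero-point energy is what a molecule's vibrations keep at absolute zero; a barrier takes in its change from starting point to saddle point. In electronic energy 3.8 kcal/mol, with zero-point energy 4.4 kcal/mol: this reaction's correction comes to +0.6 kcal/mol. 57 reactions counted for the class: a median correction of +0.8 kcal/mol, four in five between +0.5 kcal/mol and +1.4 kcal/mol. Adding 0.8 kcal/mol to the electronic barrier of each of these reactions gave the one with zero-point energy to within 0.6 kcal/mol in at least four cases in five: the margin to keep. 3.8 kcal/mol plus 0.8 kcal/mol makes 4.6 kcal/mol; computed: 4.4 kcal/mol; the gap, 0.2 kcal/mol, lies inside the margin.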